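In the step as drawn, `Br[c:6]1[cH:2][cH:4]o[cH:1]1.N#CC/[N:9]=[CH:3]/c1ccccc1>>N#CC[N:9]1[C@H:1]2O[C@H:4]([CH:2]=[C:6]2Br)[C@H:3]1c1ccccc1`, the bromine stands on C6, and C6 is the neighbour of C1 in the five-membered ring. C1 and C4 both sit next to the ring oxygen, and the other neighbour of C4 is C2, a carbon that carries a hydrogen. On the other partner, C3 bears the phenyl group and N9 bears a methylene that ends in the cyano group. The step drawn here, read from left to right, is a hetero-Diels-Alder reaction of a diene with a heterodienophile. C4-C3 forms and C1-N9 forms in the same step. C3-N9 drops to a single bond, C4-C2 drops to a single bond, C6-C1 drops to a single bond, and C2-C6 rises to a double bond. The ring oxygen ends up as a bridge between C1 and C4.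

The saddle point of this step was optimised at B3LYP-D3(BJ)/def2-SVP in the gas phase, along with the minima on both sides, and every other level below is a single point on those structures. At the saddle point the reacting atoms form a ring of six atoms, and the arrangement is exo, with phenyl as the reference group. How high is the barrier for this saddle point, what is the reaction energy, and how far do the two numbers differ from one level to the next?

Unless something else is named, an energy here is an electronic energy at B3LYP-D3(BJ)/def2-SVP in the gas phase and a barrier is counted from the separated molecules. The geometry's own level gives the step a barrier of 23.2 kcal/mol at B3LYP-D3(BJ)/def2-SVP in the gas phase, in electronic energy, above the separated molecules. Beside it stands a reaction energy of 0.0 kcal/mol at B3LYP-D3(BJ)/def2-SVP in the gas phase, in electronic energy, between the separate, relaxed molecules of the two sides.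

The basis set is the thing to change next: what does B3LYP-D3(BJ)/6-31G(d) give? The calculation finds a barrier of 23.2 kcal/mol at B3LYP-D3(BJ)/6-31G(d)//B3LYP-D3(BJ)/def2-SVP in the gas phase, in electronic energy, above the separated molecules. From B3LYP-D3(BJ)/def2-SVP to B3LYP-D3(BJ)/6-31G(d)//B3LYP-D3(BJ)/def2-SVP the barrier, counted from the separated molecules, moves by 0.0 kcal/mol: the two values count as about the same; both barriers are in electronic energy in the gas phase. The step also carries a reaction energy of -0.3 kcal/mol at B3LYP-D3(BJ)/6-31G(d)//B3LYP-D3(BJ)/def2-SVP in the gas phase, in electronic energy, between the separate, relaxed molecules of the two sides.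

The same basis set returns with B3LYP/6-31G(d). What does that level give for this saddle point? Here the step has a barrier of 35.7 kcal/mol at B3LYP/6-31G(d)//B3LYP-D3(BJ)/def2-SVP in the gas phase, in electronic energy, above the separated molecules. With B3LYP-D3(BJ)/def2-SVP as the reference, B3LYP/6-31G(d)//B3LYP-D3(BJ)/def2-SVP gives a barrier, counted from the separated molecules, that is 12.5 kcal/mol higher, in electronic energy in the gas phase. For the two sides the result is a reaction energy of 11.4 kcal/mol at B3LYP/6-31G(d)//B3LYP-D3(BJ)/def2-SVP in the gas phase, in electronic energy, between the separate, relaxed molecules of the two sides.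

Another basis set enters with B3LYP-D3(BJ)/def2-TZVP. How high is the barrier there? The computed value is a barrier of 28.3 kcal/mol at B3LYP-D3(BJ)/def2-TZVP//B3LYP-D3(BJ)/def2-SVP in the gas phase, in electronic energy, above the separated molecules. With B3LYP-D3(BJ)/def2-SVP as the reference, B3LYP-D3(BJ)/def2-TZVP//B3LYP-D3(BJ)/def2-SVP gives a barrier, counted from the separated molecules, that is 5.1 kcal/mol higher, in electronic energy in the gas phase. Paired with it is a reaction energy of 6.0 kcal/mol at B3LYP-D3(BJ)/def2-TZVP//B3LYP-D3(BJ)/def2-SVP in the gas phase, in electronic energy, between the separate, relaxed molecules of the two sides.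

Two levels remain, ωB97X-D/def2-SVP and ωB97M-V/def2-TZVP. What does the first of them return? The step then shows a barrier of 25.0 kcal/mol at ωB97X-D/def2-SVP//B3LYP-D3(BJ)/def2-SVP in the gas phase, in electronic energy, above the separated molecules. It comes with a reaction energy of -5.7 kcal/mol at ωB97X-D/def2-SVP//B3LYP-D3(BJ)/def2-SVP in the gas phase, in electronic energy, between the separate, relaxed molecules of the two sides. With B3LYP-D3(BJ)/def2-SVP as the reference, ωB97X-D/def2-SVP//B3LYP-D3(BJ)/def2-SVP gives a barrier, counted from the separated molecules, that is 1.8 kcal/mol higher, in electronic energy in the gas phase. And the remaining level? There the saddle point stands at a barrier of 26.4 kcal/mol at ωB97M-V/def2-TZVP//B3LYP-D3(BJ)/def2-SVP in the gas phase, in electronic energy, above the separated molecules. Next to it comes a reaction energy of -2.8 kcal/mol at ωB97M-V/def2-TZVP//B3LYP-D3(BJ)/def2-SVP in the gas phase, in electronic energy, between the separate, relaxed molecules of the two sides. With B3LYP-D3(BJ)/def2-SVP as the reference, ωB97M-V/def2-TZVP//B3LYP-D3(BJ)/def2-SVP gives a barrier, counted from the separated molecules, that is 3.2 kcal/mol higher, in electronic energy in the gas phase.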